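We change one group and nothing else. On the left of the board stands `FC(F)(F)c1ccc(-[c:4]2[n:5][n:7][n:1](-c3ccccc3)[n:2]2)cc1`, with a 4-(trifluoromethyl)phenyl group on C4, and on the right stands `Fc1ccccc1-[c:4]1[n:5][n:7][n:1](-c2ccccc2)[n:2]1`, with a 2-fluorophenyl group on that same atom. The phenyl group on N1 is common to both. Let us write out one of the two reactions in full: `FC(F)(F)c1ccc(-[c:4]2[n:5][n:7][n:1](-c3ccccc3)[n:2]2)cc1>>FC(F)(F)c1ccc([C:4]#[N+:2][N-:1]c2ccccc2)cc1.[N:5]#[N:7]`. The ring of five atoms opens, C4-N5 breaks and N1-N7 breaks. N5 and N7 leave as molecular nitrogen, and C4, N2 and N1 remain as an open chain that keeps the varied group on C4 and the phenyl group on N1. The change therefore sits directly on an atom that gives up a bond.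

That leaves us with some open questions. What does the swap on C4 do to the barrier? What happens at C4-N5, the bond on the atom that carries the change? What happens at N1-N7, whose atoms are not bonded to C4? How evenly do those two bonds break, and where does each reaction end?

Let us fix our terms for the energies: the level is ωB97M-V/def2-TZVP//B3LYP-D3(BJ)/def2-SVP in the gas phase and the energies are given in electronic energy, unless something else is named; a barrier is counted from the minimum at the reactant end of the path. Now to the barrier, taking the pair in turn: from the 2-fluorophenyl member to the 4-(trifluoromethyl)phenyl member the barrier in electronic energy above the minimum at the reactant end of the path at ωB97M-V/def2-TZVP//B3LYP-D3(BJ)/def2-SVP in the gas phase goes up by 1.3 kcal/mol, from 46.7 kcal/mol to 48.0 kcal/mol.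

Next we go to the two saddle points, and we need a yardstick for how far a bond has changed: by bond order is meant the Wiberg bond order in the IAO basis, at B3LYP-D3(BJ)/def2-SVP. On the position of the saddle point along the path, the transition state is late in both members. We start at C4-N5, then take N1-N7, then ask how evenly the two change. Across the pair, the two members are about the same in the C4-N5 distance, the N1-N7 distance, the mean share of their change in bond order that the two breaking bonds have made and the synchronicity, all at the transition state.

Now we follow the path to its far end, the open chain plus molecular nitrogen. There, the reaction energy in electronic energy between the minima at the two ends of the path at ωB97M-V/def2-TZVP//B3LYP-D3(BJ)/def2-SVP in the gas phase for the 4-(trifluoromethyl)phenyl member, 22.2 kcal/mol, is higher than that for the 2-fluorophenyl member, 19.9 kcal/mol.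

How much does the effect on the barrier hang on the method? One more pair of values belongs on the board. The calculation also has a barrier for the 4-(trifluoromethyl)phenyl member of 39.0 kcal/mol in electronic energy above the minimum at the reactant end of the path at B3LYP-D3(BJ)/def2-SVP in the gas phase. Next to it we write a barrier for the 2-fluorophenyl member of 37.7 kcal/mol in electronic energy above the minimum at the reactant end of the path at B3LYP-D3(BJ)/def2-SVP in the gas phase.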